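`N[n:9]1[cH:5][n:2][cH:3][c:7]1O`

Let us start with the bonds. C5-C3 forms, and N9-C5 breaks. We draw the reactant, `N[n:9]1[cH:5][n:2][cH:3][c:7]1O`, as a five-membered ring that runs N9, C5, N2, C3, C7 and back to N9. N9 carries an amino group outside the ring, and C7 carries a hydroxyl group. C5 sits between the two ring nitrogens, N9 and N2.

Now we walk the change through. C5 lets go of N9 and takes hold of C3, while it stays bonded to N2 throughout. C3 was already bonded to N2, so a small ring closes: C3, N2 and C5, three atoms, as drawn in the product `N/[N:9]=[C:7](\O)[CH:3]1[N:2]=[CH:5]1`. The old ring is opened by this, and N9 and C7 end up outside the new ring, as a chain hanging from C3.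

The remaining bonds are redrawn to suit. In the product N9-C7 rises to a double bond. The link from C7 to the small ring, C7-C3, drops to a single bond. Inside the small ring we draw a double bond between C5 and N2, and a single bond between C3 and N2. The amino group stays on N9 and the hydroxyl group stays on C7. No hydrogen changes its place.

So that is the whole step, `N[n:9]1[cH:5][n:2][cH:3][c:7]1O>>N/[N:9]=[C:7](\O)[CH:3]1[N:2]=[CH:5]1`, and we can turn to what it costs. The saddle point and the minima on both sides were optimised at B3LYP-D3(BJ)/def2-SVP. We then kept those structures and evaluated three further levels on them as single points. Before any energy goes on the board, our convention: barriers are counted from the minimum at the reactant end of the path; unless something else is named they are given in electronic energy, in the gas phase, at B3LYP-D3(BJ)/def2-SVP.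

How high is the barrier, and what does each level make of it? For this ring contraction, with the saddle point and the minima on both sides kept as optimised at B3LYP-D3(BJ)/def2-SVP, the barrier in electronic energy above the minimum at the reactant end of the path in the gas phase comes to 96.1 kcal/mol at B3LYP-D3(BJ)/def2-SVP, 95.9 kcal/mol at B3LYP/def2-SVP, 96.0 kcal/mol at M06-2X/def2-TZVP and 95.0 kcal/mol at ωB97M-V/def2-TZVP.

What about the energy between the two ends of the path? At the geometry's own level we find a 43.3 kcal/mol reaction energy in electronic energy between the minima at the two ends of the path at B3LYP-D3(BJ)/def2-SVP in the gas phase. Leaving the dispersion term aside, we have a 42.7 kcal/mol reaction energy in electronic energy between the minima at the two ends of the path at B3LYP/def2-SVP//B3LYP-D3(BJ)/def2-SVP in the gas phase. The next single point yields a 39.1 kcal/mol reaction energy in electronic energy between the minima at the two ends of the path at M06-2X/def2-TZVP//B3LYP-D3(BJ)/def2-SVP in the gas phase. The remaining one yields a 39.9 kcal/mol reaction energy in electronic energy between the minima at the two ends of the path at ωB97M-V/def2-TZVP//B3LYP-D3(BJ)/def2-SVP in the gas phase.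

Now we set each barrier against the one at the geometry's own level, in the same order. What does the dispersion term do here? As computed, at B3LYP-D3(BJ)/def2-SVP, in electronic energy, the D3(BJ) dispersion term moves the barrier, counted from the minimum at the reactant end of the path, by 0.3 kcal/mol, which counts as about the same. Next on the board, going from B3LYP-D3(BJ)/def2-SVP to M06-2X/def2-TZVP//B3LYP-D3(BJ)/def2-SVP, in electronic energy in the gas phase, moves the barrier, counted from the minimum at the reactant end of the path, by 0.1 kcal/mol, which counts as about the same. And for the remaining entry, going from B3LYP-D3(BJ)/def2-SVP to ωB97M-V/def2-TZVP//B3LYP-D3(BJ)/def2-SVP, in electronic energy in the gas phase, lowers the barrier, counted from the minimum at the reactant end of the path, by 1.1 kcal/mol.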